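Groups on the reacting atoms: in `COC(=O)[c:6]1[n:8][n:11][cH:3][n:7][n:9]1` the methyl ester group sits on C6 and a hydrogen on C3, two carbons across the ring from each other; in `C[C:5]#[C:2]Br` a methyl group sits on C5 and bromine on C2, the two ends of the triple bond. The whole step as drawn: `COC(=O)[c:6]1[n:8][n:11][cH:3][n:7][n:9]1.C[C:5]#[C:2]Br>>COC(=O)[C@:6]12[N:8]=[N:11][C@H:3]([N:7]=[N:9]1)[C:5](C)=[C:2]2Br`. As drawn, from left to right, this step is a Diels-Alder reaction of an azine with an alkyne. The azine is a six-membered ring of four nitrogens and two carbons. Two bonds form, C6-C2 and C3-C5. C2-C5 is a triple bond in the alkyne and is drawn double in the product. In the azine ring, C6-N8, C6-N9, N7-C3 and N11-C3 each drop to a single bond, while N8-N11 and N9-N7 each rise to a double bond. New in the product is a bicyclic skeleton, with C6 and C3 as bridgeheads and three two-atom bridges between them. C6 now bears the ester group, N8, N9 and C2; C3 bears hydrogen, N11, N7 and C5. B3LYP-D3(BJ)/def2-SVP, gas phase, for energies, geometries and harmonic frequencies alike; in this class two molecules meet at the saddle point, and both barriers count from the separated molecules. Zero-point energy is what a molecule's vibrations keep at absolute zero; a barrier takes in its change from starting point to saddle point. In electronic energy the barrier is 13.5 kcal/mol, with zero-point energy 14.4 kcal/mol: this step's correction comes to +0.9 kcal/mol. 182 steps counted for the class: a median correction of +1.1 kcal/mol, four in five between +0.8 kcal/mol and +1.5 kcal/mol; this step's correction lies inside that range. With 1.1 kcal/mol added, the electronic barrier met the barrier with zero-point energy within 0.4 kcal/mol in at least four of five counted steps; the same serves for a further step of the class. 13.5 kcal/mol plus 1.1 kcal/mol makes 14.6 kcal/mol; computed: 14.4 kcal/mol; the gap, 0.2 kcal/mol, lies inside the margin.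

How often such an estimate holds was counted on some computed cases of the class; for further cases it may hold less often.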